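Question: for the cycloaddition `F[C:8]([CH:4]=[CH2:2])=[CH2:6].CO/[CH:5]=[CH:9]/C=O>>CO[C@@H:5]1[CH2:6][C:8](F)=[CH:4][CH2:2][C@H:9]1C=O`, how long are the two forming bonds at the transition state, how far along does that transition state lie, and how high is the barrier?

The forecaster could see the drawn structures, the list of bonds that change, the level and the medium; it could see no calculated number. The structures show this. To name the molecules, partner A is `[CH2:2]=[CH:4][C:8](=[CH2:6])F`, which bears C2, C4, C6 and C8, and partner B is `CO/[CH:5]=[CH:9]/C=O`, which bears C5 and C9. The fluorine stands on C8, an inner carbon of the four-carbon chain of partner A, next to the methylene end C6. In partner B the methoxy group stands on C5 and the aldehyde group on C9. Two bonds form, C2-C9 and C6-C5, and a six-membered ring results.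

The forecaster reasoned that the fluorine on C8 pushes electron density toward the neighbouring end C6, so that C6 should be the nucleophilic end of the chain. It reasoned that the aldehyde group pulls density out of the double bond of the other molecule while the methoxy group pushes density through it, so that C5 should be the electrophilic carbon. The contact of C6 with C5 was therefore expected to be the tighter of the two at the saddle point, and the contact of C2 with C9 was expected to be the longer one. On the barrier, the forecaster argued that the methoxy group would blunt the pull of the aldehyde group, and that the fluorine would help only weakly. It expected a barrier somewhat above that of a plain cycloaddition without activating groups. From the bond lengths it pictured and the heat it thought the reaction would release, the forecaster judged that the transition state should lie midway along the path.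

Now the geometry of the saddle point, whose reacting atoms form a ring of six atoms. The optimised structure has C2-C9 measuring 2.52 Å at the transition state. The forecast of 2.45 Å for C2-C9 came out 0.07 Å too short, which counts as a hit. The other contact appears as C6-C5 measuring 1.95 Å. For this second bond, the forecast of 2.15 Å for C6-C5 came out 0.20 Å too long.

The next question is how far the bonds have come. A word on terms: by bond order is meant the Wiberg bond order in the IAO basis, by charge the IAO charge, at B3LYP-D3(BJ)/def2-SVP. In these terms C2-C9 has made 27% of its change in bond order at the transition state, and C6-C5 has made 53% of its change in bond order. The calculation finds that on average the two forming bonds stand at 40% of their change in bond order. As to the place of the saddle point along the path, the blind forecast that the transition state would be central holds: the transition state is central.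

There remains the height of the climb. Throughout, energies are given in electronic energy at B3LYP-D3(BJ)/def2-TZVP//B3LYP-D3(BJ)/def2-SVP in the gas phase, unless something else is named, and a barrier is counted from the separated molecules. This step's numbers are for its exo transition state, which lies above the endo one. The computed result is a barrier of 22.9 kcal/mol in electronic energy above the separated molecules at B3LYP-D3(BJ)/def2-TZVP//B3LYP-D3(BJ)/def2-SVP in the gas phase. On that height, the blind forecast of 22.0 kcal/mol for the barrier in electronic energy above the separated molecules at B3LYP-D3(BJ)/def2-TZVP//B3LYP-D3(BJ)/def2-SVP in the gas phase came out 0.9 kcal/mol too low, which counts as a hit.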